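Two bonds to make in `CC(C)/[CH:5]=[S+:8]/[O-:4].C/[CH:2]=[CH:6]/OC(F)(F)F>>CC(C)[C@@H:5]1[S:8][O:4][C@H:2](C)[C@H:6]1OC(F)(F)F`: C5-C6 and O4-C2. As drawn, from left to right, this step is a 1,3-dipolar cycloaddition of a sulfine (a thiocarbonyl oxide) to an alkene. This sulfine has two forms, and this step starts from the one with the larger group on carbon across from the oxygen; its barrier and reaction energy count from that form alone.

In the sulfine, C5 carries an isopropyl group and one hydrogen and is double-bonded to S8. S8 has the formal positive charge and holds O4, which has the formal negative charge, so the chain C5, S8, O4 is the three-atom partner. The alkene is the two-carbon partner: C2 and C6 are joined by the double bond, C2 carries a methyl group and one hydrogen, and C6 carries one hydrogen and a trifluoromethoxy group, attached through its oxygen. Each end of the chain pairs with one alkene carbon: C5 with C6, O4 with C2. Nothing in the drawing breaks outright: C5-S8 drops to a single bond, and C6-C2 drops to a single bond. The product is neutral, with both formal charges gone, and holds a new ring through C5, S8, O4, C2 and C6. C5, C6 and C2 are drawn there as stereocentres, each with its one hydrogen and its original group.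

The two barriers are taken from the separated molecules; one level serves throughout, B3LYP-D3(BJ)/def2-SVP in the gas phase, for geometries and harmonic frequencies too; in this class two molecules meet at the saddle point. The energy that vibrations keep at absolute zero, the zero-point energy, differs between starting point and saddle point: that difference is added to the electronic barrier. This step's barrier: 8.3 kcal/mol in electronic energy, 9.6 kcal/mol with zero-point energy; the correction is +1.3 kcal/mol. +1.5 kcal/mol is the median correction over 491 of the class's steps, and +1.3 kcal/mol to +1.8 kcal/mol holds four in five of them; the step told here lies at the lower end of that range. The rule to carry over: electronic barrier plus 1.5 kcal/mol gives the barrier with zero-point energy, within 0.3 kcal/mol for at least four in five counted steps. For this step the sum is 9.8 kcal/mol, the computed barrier 9.6 kcal/mol: a gap of 0.2 kcal/mol, inside the margin. The def2-SVP basis is too small for the bonds of oxidised sulfur. This step's electronic barrier is better taken from ωB97M-V/def2-TZVP, which on the same geometries gives 19.6 kcal/mol.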